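In `O=[N+]([O-])c1cccc([N:5]=[N+:3]=[N-:1])c1.COC(=O)C[C:6]#[CH:2]>>COC(=O)C[c:6]1[n:5](-c2cccc([N+](=O)[O-])c2)[n:3][n:1][cH:2]1`, the azide nitrogen N5 carries an aryl ring with a nitro group in the meta position, while the far azide nitrogen N1 carries no substituent. The nitrogen N3 stands between them. On the alkyne, C6 bears a methylene group that leads on to a methyl ester, and C2 is the terminal carbon with its one hydrogen. The step drawn here, read from left to right, is a 1,3-dipolar cycloaddition of an azide to an alkyne. Two bonds form, N5-C6 and N1-C2. The product holds a five-membered ring of three nitrogens and two carbons, with the aryl ring and the methylene group on neighbouring ring atoms.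

The forecaster reasoned that the methylene group beside the aryl ring would add to the barrier. It reasoned that the nitro group would pull electron density from the azide. The alkyne was expected to remain unactivated because the methylene group should insulate the ester. The forecaster concluded that neither partner would help the other. It thought that poor orbital matching would weigh on the barrier. The forecaster reasoned that exchanging two pi bonds for two sigma bonds would release energy. It expected the new ring to add stabilisation of its own. The forecaster thought that the nitroaryl group would change this release only slightly. It expected the aryl ring and the methylene group, side by side, to trim the release.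

For what follows, energies are given in electronic energy at ωB97M-V/def2-TZVP//B3LYP-D3(BJ)/def2-SVP in the gas phase and a barrier is counted from the separated molecules, unless something else is named. How high is the climb to the saddle point? For this step, the calculation gives a barrier of 16.0 kcal/mol in electronic energy above the separated molecules at ωB97M-V/def2-TZVP//B3LYP-D3(BJ)/def2-SVP in the gas phase. The blind forecast of 25.5 kcal/mol for the barrier in electronic energy above the separated molecules at ωB97M-V/def2-TZVP//B3LYP-D3(BJ)/def2-SVP in the gas phase came out 9.5 kcal/mol too high.

The same saddle point can also be quoted at other levels of theory. The barrier in electronic energy above the separated molecules in the gas phase, always with the saddle point and the minima on both sides as optimised at B3LYP-D3(BJ)/def2-SVP, comes to 8.7 kcal/mol at B3LYP-D3(BJ)/def2-SVP, 7.0 kcal/mol at B3LYP-D3(BJ)/6-31G(d), 19.1 kcal/mol at M06-2X/def2-TZVP, 9.5 kcal/mol at PBE0-D3(BJ)/def2-SVP and 16.0 kcal/mol at ωB97M-V/def2-TZVP. Taking the levels one at a time, in electronic energy in the gas phase, the change from B3LYP-D3(BJ)/def2-SVP to B3LYP-D3(BJ)/6-31G(d)//B3LYP-D3(BJ)/def2-SVP lowers the barrier, counted from the separated molecules, by 1.7 kcal/mol. Next, in electronic energy in the gas phase, the change from B3LYP-D3(BJ)/def2-SVP to M06-2X/def2-TZVP//B3LYP-D3(BJ)/def2-SVP raises the barrier, counted from the separated molecules, by 10.4 kcal/mol. Finally, in electronic energy in the gas phase, the change from B3LYP-D3(BJ)/def2-SVP to PBE0-D3(BJ)/def2-SVP//B3LYP-D3(BJ)/def2-SVP moves the barrier, counted from the separated molecules, by 0.8 kcal/mol: the two values count as about the same.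

The step leads to the ring product. The path has a reaction energy of -64.5 kcal/mol in electronic energy between the minima at the two ends of the path at ωB97M-V/def2-TZVP//B3LYP-D3(BJ)/def2-SVP in the gas phase. It also has a reaction energy of -61.9 kcal/mol in electronic energy between the minima at the two ends of the path at B3LYP-D3(BJ)/def2-SVP in the gas phase. The step carries a reaction energy of -73.2 kcal/mol in electronic energy between the separate, relaxed molecules of the two sides at ωB97M-V/def2-TZVP//B3LYP-D3(BJ)/def2-SVP in the gas phase. The blind forecast of -55.0 kcal/mol for the reaction energy in electronic energy between the separate, relaxed molecules of the two sides at ωB97M-V/def2-TZVP//B3LYP-D3(BJ)/def2-SVP in the gas phase came out 18.2 kcal/mol too high.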